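`CCC[CH2:8][OH:9].COC[N:1]=[CH2:6]>>CCC[CH:8]=[O:9].COC[NH:1][CH3:6]`

`CCC[CH2:8][OH:9].C1CC1[N:1]=[CH2:6]>>CCC[CH:8]=[O:9].C1CC1[NH:1][CH3:6]`

One class holds both reactions shown: taken from left to right as drawn, either one is an uncatalysed transfer of two hydrogens from an alcohol to an imine.

One group on N1 is all that separates the two reactions: the methoxymethyl member carries a methoxymethyl group there, the cyclopropyl member a cyclopropyl ring. On the left-hand side of each stands the same alcohol, a straight four-carbon chain ending in C8, which bears O9 with its hydrogen H9 and also the hydrogen H8. Beside it stands an imine, with a double bond between N1 and the methylene end C6. The right-hand side of each holds butanal, its carbonyl made up of C8 and O9, and a secondary amine in which N1 bears the former H9 and C6 bears the former H8. Two bonds form, H8-C6 and H9-N1. Two break, H8-C8 and O9-H9. C6-N1 drops to a single bond and C8-O9 rises to a double bond. The changed group sits directly on N1, an atom whose bonds change, on both sides of both reactions. In the methoxymethyl member a methylene carbon joins N1 and carries the ether oxygen; in the cyclopropyl member a carbon of the three-membered ring joins N1.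

The four reaction energies are computed at B3LYP-D3(BJ)/def2-SVP for the gas phase; right-hand side less left-hand side, taken between the separate, relaxed molecules of the two sides: that is either member's reaction energy; reactants and products keep the structures optimised at B3LYP-D3(BJ)/def2-SVP, where their harmonic frequencies are computed as well; lower means further towards the negative; at 1.0 kcal/mol or less apart, two reaction energies are too close to call; the zero-point-corrected energy of a molecule is its electronic energy together with what its harmonic vibrations hold at absolute zero.

The methoxymethyl member has a reaction energy of -13.1 kcal/mol in electronic energy, the cyclopropyl member one of -9.2 kcal/mol, so that the methoxymethyl member lies 3.9 kcal/mol lower.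

In the zero-point-corrected energy the reaction energy of the methoxymethyl member is -13.2 kcal/mol and that of the cyclopropyl member -9.5 kcal/mol; the two differ by 3.7 kcal/mol, with the methoxymethyl member the lower.

On paper, the cyclopropyl member's reaction forwards and the methoxymethyl member's backwards add up to an exchange, whose energy is the cyclopropyl member's reaction energy less the methoxymethyl member's.

On going from electronic energy to the zero-point-corrected energy the reaction energy of the methoxymethyl member shifts by -0.1 kcal/mol, the one of the cyclopropyl member by -0.3 kcal/mol; that takes the difference from +3.9 kcal/mol to +3.7 kcal/mol: a change of 0.2 kcal/mol.

Within the class (133 counted pairs from 123 reactions), 0.2 kcal/mol is the median size of a difference's change, 0.3 kcal/mol that of a reaction energy's shift; in eight pairs out of ten the change is 0.3 kcal/mol or less; for the 91 pairs that can be ranked in electronic energy, the ranking in the zero-point-corrected energy is the same in 90, reversed in none and too close to call in 1; that count includes this pair.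

If a further pair from the class is to be judged, the difference in electronic energy is kept as the estimate in the zero-point-corrected energy, with 0.3 kcal/mol either way covering eight cases out of ten; in 90 of the 91 ranked pairs the lower member stays the same; for a single reaction energy the median shift is 0.3 kcal/mol, above the difference's 0.2 kcal/mol yet under two times that; whether the harmonic treatment is right in itself, these counts do not say.

The rule, applied to this pair, misses by 0.2 kcal/mol, within the 0.3 kcal/mol allowed; in electronic energy as in the zero-point-corrected energy, the lower reaction energy belongs to the methoxymethyl member.

How often such an estimate holds was counted on some computed cases of the class; for further cases it may hold less often.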